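`C[Si](C)(C)C[C:2](/[CH:5]=[CH:9]\[O:1][C:7](C)=O)=[O:4]`

Consider first what sits on the reacting atoms. An acetyl group sits on O1, with C7 as its carbonyl carbon, and O1 is joined to C9 of the alkene C5-C9. C5 is bonded to C2, and C2 carries the ketone oxygen O4 together with a trimethylsilylmethyl group. The chain O1, C9, C5, C2, O4 thus holds an oxygen at each end. The reaction as drawn is `C[Si](C)(C)C[C:2](/[CH:5]=[CH:9]\[O:1][C:7](C)=O)=[O:4]>>C[Si](C)(C)C/[C:2](=[CH:5]/[CH:9]=[O:1])[O:4][C:7](C)=O`. O4-C7 forms and O1-C7 breaks, so the acetyl group passes from O1 to O4. On the way C5-C9 drops to a single bond and C2-C5 rises to a double bond; C9-O1 rises to a double bond and O4-C2 drops to a single bond. The trimethylsilylmethyl group stays on C2 on both sides of the arrow. As drawn, from left to right, this step is a 1,5-shift of an acyl group between the two oxygens of an enol ester of a 1,3-dicarbonyl compound.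

From these structures the forecaster reasoned that the attack of O4 on the ester carbonyl at C7 would be the difficult event. It expected O4-C7 to form first and O1-C7 to lengthen decisively only after that. The forecaster pictured this as a path in two stages through a single transition state. The forecaster reasoned that both ends were enol esters of the same carbon chain, one with a ketone and one with an aldehyde. Their energies should be close, and the transition state should sit near the middle of the path. The forecaster guessed the height of the barrier for a step with no acid or base to assist it.

The level is B3LYP-D3(BJ)/def2-SVP in the gas phase and the energies are given in electronic energy, unless something else is named; a barrier is counted from the minimum at the reactant end of the path. The charges are IAO charges and the bond orders are of Wiberg's kind, in the IAO basis. Along the path the two bonds to watch are O4-C7 and O1-C7. 3% into the stretch of the path in which the bonds change, the electronic energy at B3LYP-D3(BJ)/def2-SVP in the gas phase stands at 2.3 kcal/mol above the minimum at the reactant end of the path; O4-C7 is 2.35 Å long (bond order 0.06), O1-C7 is 1.41 Å long (0.91).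

Where does the transition state lie? The transition state lies at 53% of the stretch of the path in which the bonds change. The blind forecast that the transition state would be central holds: judged by how far the bond changes have come, the transition state is central. How do O4-C7 and O1-C7 stand there? 53% into the stretch of the path in which the bonds change, the electronic energy at B3LYP-D3(BJ)/def2-SVP in the gas phase stands at 12.6 kcal/mol above the minimum at the reactant end of the path; O4-C7 is 1.71 Å long (bond order 0.50), O1-C7 is 1.72 Å long (0.49). The calculation gives a barrier of 12.6 kcal/mol in electronic energy above the minimum at the reactant end of the path at B3LYP-D3(BJ)/def2-SVP in the gas phase. Beside it stands a barrier of 14.6 kcal/mol in electronic energy above the minimum at the reactant end of the path at ωB97M-V/def2-TZVP//B3LYP-D3(BJ)/def2-SVP in the gas phase. As to the height of the climb, the blind forecast of 28.0 kcal/mol for the barrier in electronic energy above the minimum at the reactant end of the path at B3LYP-D3(BJ)/def2-SVP in the gas phase came out 15.4 kcal/mol too high.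

Do O4-C7 and O1-C7 change one after the other? The blind forecast that O4-C7 would change before O1-C7 along the path does not hold: along the path O4-C7 and O1-C7 change together. O4-C7 reaches half of its change at 52% of the stretch of the path in which the bonds change, and O1-C7 reaches half of its change at 53% of that stretch. O4-C7 and O1-C7 are about equally far along at the transition state. On the shape of the path, the blind forecast that the path would run in two stages does not hold: the path has a single stage.

Then O4-C7 and O1-C7 come up once more. 99% into the stretch of the path in which the bonds change, the electronic energy at B3LYP-D3(BJ)/def2-SVP in the gas phase stands at 2.7 kcal/mol above the minimum at the reactant end of the path; O4-C7 is 1.41 Å long (bond order 0.92), O1-C7 is 2.38 Å long (0.06). The step as a whole has a reaction energy of 1.0 kcal/mol in electronic energy between the minima at the two ends of the path at B3LYP-D3(BJ)/def2-SVP in the gas phase.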